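Which groups sit on the reacting atoms in `C/[CH:8]=[S+:9]/[O-:5].COC(=O)[C:7]#[C:3]C(F)(F)F>>COC(=O)[C:7]1=[C:3](C(F)(F)F)[C@H:8](C)[S:9][O:5]1`? The first reactant is a three-atom chain of C8, S9 and O5. C8 carries a methyl group and one hydrogen and is joined to S9 by a double bond. S9 bears a formal positive charge and is joined by a single bond to O5, which bears a formal negative charge. The second reactant is an alkyne with a triple bond between C3 and C7. C3 carries the trifluoromethyl group, and C7 carries the methyl ester group.

Which ends meet? The chain has two termini, C8 and O5, and the alkyne offers two carbons, C3 and C7. In the product C8 is bonded to C3 and O5 is bonded to C7. The ester group sits on the ring carbon bonded to O5, and the trifluoromethyl group sits on the ring carbon bonded to C8.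

Which bonds change as drawn? Two bonds form, C8-C3 and O5-C7. C8-S9 drops to a single bond. C3-C7 is a triple bond in the alkyne and a double bond in the product. The product shows no formal charge on S9 or O5.

What does the product look like? C8, S9, O5, C7 and C3 make up a ring of five atoms: three carbons, one sulfur and one oxygen. The double bond lies inside this ring, between C3 and C7. C8 is now a stereocentre, with hydrogen, the methyl group, C3 and S9 around it. Both new bonds arise in the same step. At the saddle point the reacting atoms form a ring of five atoms.

No structure was relaxed in a solvent: each number there rests on single points at the gas-phase geometries and is set against the gas phase; energies are electronic, at B3LYP-D3(BJ)/def2-SVP, the barrier counted from the complex of the two partners; 0.5 kcal/mol or less counts as about the same. For this closure the calculation finds a barrier of 14.8 kcal/mol in the gas phase.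

The conductor-like model lowers the barrier by 0.7 kcal/mol in acetonitrile and lowers it by 0.4 kcal/mol in toluene: the second counts as about the same as in the gas phase. SMD lowers the barrier by 0.9 kcal/mol in acetonitrile and lowers it by 0.6 kcal/mol in toluene. For each solvent the two continuum models, the conductor-like one and SMD, give barriers within 0.5 kcal/mol of each other.

Charges are IAO charges. The labelled atoms are C8, S9 and O5 of the three-atom chain and C3 and C7 of the alkyne; at them C8-C3 and O5-C7 form, C8-S9 drops to a single bond and C3-C7 goes from a triple to a double bond. At the transition state the labelled atoms bear 0.28 e less charge, signs aside, than at the reactant end of the path. Take 100 steps computed alike whose labelled atoms bear over 0.10 e less charge, signs aside, at the transition state: acetonitrile in the conductor-like model lowers the barrier in 31 of them, leaves it about the same in 36 and raises it in 33; this step is among the 31 with the lower barrier; in SMD acetonitrile lowers this step's barrier.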